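`CC(=O)N(C)[C:3]1=[C:8](C(F)(F)F)[N:5](C)[C:7](=[O:4])[C:6]1=O>>CC(=O)N(C)[C:3](/[C:8](C(F)(F)F)=[N:5]/C)=[C:6]=O.[C-:7]#[O+:4]`

`CCOC(=O)[C:3]1=[C:8](C(F)(F)F)[N:5](C)[C:7](=[O:4])[C:6]1=O>>CCOC(=O)[C:3](/[C:8](C(F)(F)F)=[N:5]/C)=[C:6]=O.[C-:7]#[O+:4]`

The pair shown is made of two reactions of a single class: from left to right as drawn, a loss of carbon monoxide from a pyrrole-2,3-dione to an imidoylketene each time.

Same in both reactions: the left-hand side is one molecule, a five-membered ring of C3, C8, N5, C7 and C6, with a double bond C3-C8 and a carbonyl group at each of C6 and C7, O4 being the oxygen on C7. The right-hand side is two molecules: the open-chain imidoylketene, and carbon monoxide made of C7 and O4, drawn with a formal minus on C7 and a formal plus on O4.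

Bonds, told once for both: N5-C7 breaks and C7-C6 breaks, and the ring is gone. The right-hand side has no bond between two atoms that were unbonded on the left. What it has new are multiple bonds: N5-C8 rises to a double bond, C6-C3 rises to a double bond, and C7-O4, double on the left, is triple on the right. C3-C8 drops to a single bond.

The one change between the members is the group on C3. In the acetyl(methyl)amino member it is bonded to C3 through its nitrogen, in the ethoxycarbonyl member through its carbonyl carbon. On both sides it stands on C3, an atom whose bonds change: a ring atom on the left, the ketene carbon bonded to C8 and C6 on the right. C6, next to C3, is one end of the broken C7-C6.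

Right-hand side less left-hand side, taken between the separate, relaxed molecules of the two sides: that is either member's reaction energy; neither the kind of energy nor the level changes: each number is an electronic reaction energy at B3LYP-D3(BJ)/def2-SVP; the four numbers rest on the structures optimised in the gas phase; lower means more negative or less positive, and a lower member is named only where the two differ by more than 1.0 kcal/mol.

The acetyl(methyl)amino member has a reaction energy of 39.7 kcal/mol in the gas phase, the ethoxycarbonyl member one of 35.2 kcal/mol: the ethoxycarbonyl member is lower in reaction energy by 4.5 kcal/mol.

In a conductor-like polarizable continuum model of acetonitrile the acetyl(methyl)amino member shows a reaction energy of 42.7 kcal/mol, the ethoxycarbonyl member one of 38.8 kcal/mol: a difference of 3.9 kcal/mol, and the ethoxycarbonyl member lies lower.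

Run the ethoxycarbonyl member's reaction forwards and the acetyl(methyl)amino member's backwards, on paper: the energy of that exchange is the ethoxycarbonyl member's reaction energy less the acetyl(methyl)amino member's.

The step from the gas phase to the conductor-like model of acetonitrile changes the reaction energy of the acetyl(methyl)amino member by +3.0 kcal/mol and that of the ethoxycarbonyl member by +3.6 kcal/mol; that takes the difference from -4.5 kcal/mol to -3.9 kcal/mol: a change of 0.6 kcal/mol.

In this class, where 202 pairs of 139 reactions are counted, 0.7 kcal/mol is the median size of a difference's change, 4.5 kcal/mol that of a reaction energy's shift; in eight pairs out of ten the change is 1.6 kcal/mol or less; a lower member is named in the gas phase in 150 pairs; in the conductor-like model of acetonitrile that member stays lower in 135, gives way in none, and the call is too close in 15; this pair is part of that count.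

Looking ahead to the next pair of this class, take the difference as it stands in the gas phase and use that value in the conductor-like model of acetonitrile: eight pairs out of ten stay within 1.6 kcal/mol; of the 150 ranked pairs the ranking survives in 135; for a single reaction energy the median shift is 4.5 kcal/mol, two times the difference's 0.7 kcal/mol or more; whether the continuum model is right in itself, these counts do not say.

This pair: a change of 0.6 kcal/mol in the difference, within the 1.6 kcal/mol that covers eight pairs in ten; the ethoxycarbonyl member stays the lower member, in the gas phase and in the conductor-like model of acetonitrile.

How often such an estimate holds was counted on some computed cases of the class; for further cases it may hold less often.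

With the geometries unchanged, a better level, ωB97M-V/def2-TZVP, gives gas-phase reaction energies of +30.1 kcal/mol for the acetyl(methyl)amino member and +24.4 kcal/mol for the ethoxycarbonyl member.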